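A forecaster of this step had the drawn structures, the bonds that change, the level and the medium in view, and no number of the calculation. The reaction as drawn is `CC(=O)c1ccc([C@@H:9]([CH:3]=[CH2:2])[S:4][C:8]#[N:1])cc1>>CC(=O)c1ccc(/[CH:9]=[CH:3]/[CH2:2][N:1]=[C:8]=[S:4])cc1`. As drawn, from left to right, this step is a [3,3]-sigmatropic rearrangement of an allylic cyanate or thiocyanate to an isocyanate or isothiocyanate. On the left, C9 carries a phenyl ring with an acetyl group at the para position, a vinyl group made of C3 and C2, and the sulfur atom S4. S4 is joined to the cyano carbon C8, and C8 to the nitrogen N1. On the right, N1 is bonded to the methylene end C2. N1-C2 forms and S4-C9 breaks. C9-C3 rises to a double bond, C3-C2 drops to a single bond and C8-S4 rises to a double bond. N1-C8 is drawn triple on the left and double on the right. At the transition state the reacting atoms C9, S4, C8, N1, C2 and C3 form a ring of six atoms.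

The forecaster reasoned that the cleaving S4-C9 bond would develop positive character at C9. It reasoned that the aromatic ring would delocalize that character. The forecaster thought that the acetyl group would temper this only slightly, and it judged the net effect to be stabilising. The forecaster argued that the sulfur-carbon bond would be long and weak by nature. It expected the new N1-C2 bond to close at a terminal methylene. The forecaster concluded that this benzylic activation should lower the barrier somewhat against an unactivated allyl system. The forecaster expected a firm figure for the barrier in enthalpy from these points. For the transition state the forecaster expected S4-C9 to be stretched, because bond breaking at the benzylic centre should run ahead. It expected N1-C2 to be still long at that point, with bond forming lagging. The forecaster reasoned that the product would gain conjugation of the new C3-C9 double bond with the aryl ring, and it expected the step to be exothermic. The forecaster reasoned that advanced breaking, lagging forming and an exothermic profile would place the transition state neither clearly early nor clearly late. It concluded that the transition state would be central.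

How high is the step? Turning to the energies, the level is ωB97M-V/def2-TZVP//B3LYP-D3(BJ)/def2-SVP in the gas phase, the energies are given in enthalpy and a barrier is counted from the reactant at its lowest located minimum, unless something else is named. On the geometries optimised at B3LYP-D3(BJ)/def2-SVP, the saddle point's and those of the minima on both sides, the barrier in enthalpy above the reactant at its lowest located minimum in the gas phase comes to 11.4 kcal/mol at B3LYP-D3(BJ)/def2-SVP, 15.1 kcal/mol at PBE0-D3(BJ)/def2-SVP, 16.1 kcal/mol at PBE0-D3(BJ)/def2-TZVP, 19.9 kcal/mol at ωB97X-D/def2-SVP and 22.1 kcal/mol at ωB97M-V/def2-TZVP. The blind forecast of 22.0 kcal/mol for the barrier in enthalpy above the reactant at its lowest located minimum at ωB97M-V/def2-TZVP//B3LYP-D3(BJ)/def2-SVP in the gas phase proved 0.1 kcal/mol too low, which counts as a hit. The calculation assigns the step a -6.8 kcal/mol reaction energy between the reactant and the product, each at its lowest located minimum, in enthalpy at ωB97M-V/def2-TZVP//B3LYP-D3(BJ)/def2-SVP in the gas phase.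

How far apart are the reacting atoms at the saddle point? The sulfur-carbon bond starts at an S4-C9 distance of 1.90 Å at the reactant end of the path. The optimised saddle point has an S4-C9 distance of 2.67 Å at the transition state. The forecast of 2.50 Å for S4-C9 proved 0.17 Å too short. Next comes the bond that forms: the product end of the path has an N1-C2 distance of 1.43 Å at the product end of the path, and the saddle point has an N1-C2 distance of 2.25 Å at the transition state. On that distance, the forecast of 2.15 Å for N1-C2 proved 0.10 Å too short, which counts as a hit.

What remains is the electronic character of the saddle point. Here by bond order is meant the Wiberg bond order in the IAO basis, by charge the IAO charge, at B3LYP-D3(BJ)/def2-SVP. The two heteroatoms at the ends of the cyano unit start as S4 with a charge of 0.21 e at the reactant end of the path and N1 with a charge of -0.23 e, and the saddle point has S4 with a charge of -0.03 e at the transition state and N1 with a charge of -0.30 e. The sulfur end of the ring shows a C8-S4 bond order of 1.50 and an N1-C8 bond order of 2.43. The allyl part shows a C3-C2 bond order of 1.51 and a C9-C3 bond order of 1.42. The two bonds drawn as forming and breaking show an N1-C2 bond order of 0.24 and an S4-C9 bond order of 0.28. The path runs in one stage. N1-C2 has made 24% of its change in bond order at the transition state, while S4-C9 has made 69% of its change in bond order. The two forming and breaking bonds have made 46% of their change in bond order on average, and the blind forecast that the transition state would be central holds: the saddle point is central.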